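`CCOC(=O)[CH2:8][C:1](=O)[N:3]=[N+:7]=[N-:2]`

One bond has to be made, C8-N3, and two have to be broken, C8-C1 and N3-N7, and you can read all three off the reaction as drawn: `CCOC(=O)[CH2:8][C:1](=O)[N:3]=[N+:7]=[N-:2]>>CCOC(=O)[CH2:8][N:3]=[C:1]=O.[N:7]#[N:2]`. As drawn, from left to right, this step is a Curtius rearrangement.

What do you have on the left? One molecule, `CCOC(=O)[CH2:8][C:1](=O)[N:3]=[N+:7]=[N-:2]`, an acyl azide that is also an ethyl ester. Start at C1. It is a carbonyl carbon: it holds a doubly bonded oxygen, and its two other neighbours are C8 and N3. C8 is a methylene carbon with two hydrogens, and its remaining neighbour is the carbonyl carbon of the ester group, whose other oxygen carries the ethyl group. N3 opens the azide chain of three nitrogens, N3, N7 and N2, with a formal plus charge on N7 and a formal minus charge on N2.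

And on the right? Two molecules, the isocyanate `CCOC(=O)CN=C=O` and dinitrogen `N#N`, with no formal charges on either.

How do you walk from one side to the other? Take C8. It lets go of C1 and takes hold of N3, and it carries its two hydrogens and the ester group with it. In bond terms, C8-C1 breaks and C8-N3 forms. The atom that receives C8 is N3, which in the reactant is bonded to C1 and N7. N3-N7 breaks, and N7 and N2 leave as dinitrogen.

What becomes of the bonds that stay? C1-N3 is drawn single on the left and rises to a double bond on the right. N7-N2 is drawn double on the left and rises to a triple bond on the right. The oxygen on C1 stays on C1, and the ester group and its ethyl group keep all their bonds as drawn.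

What is left to ask? How far have the three forming and breaking bonds come when the path crosses its saddle point, where does that stand among steps of the same class, and how does it go with the reaction energy?

At B3LYP-D3(BJ)/def2-SVP in the gas phase: electronic energies, counted from the minimum at the reactant end of the path; a bond's progress is the share made of its change in Wiberg bond order between the path's two ends. The barrier comes to 37.0 kcal/mol, the reaction energy to -47.3 kcal/mol. At the saddle point C8-N3 measures 2.16 Å (bond order 0.18), C8-C1 measures 1.61 Å (bond order 0.75) and N3-N7 measures 1.84 Å (bond order 0.44). The 165 steps of its class, computed alike, have a median of 35% for how far the three forming and breaking bonds have come at the saddle point, and eight of ten lie between 33% and 36%; here it is 36% on the mean: this step lies at the upper edge of that span, within a point of its end. Of these steps the half with a reaction energy of -47.7 kcal/mol or under has its saddle points at a median of 35%, the other half at 35%: within a point of each other: in this class the two halves do not part; this step is of the less downhill half. Its class beside two others computed alike, in the order of their median reaction energies; each gives that median and the median of how far the bonds have come at the saddle points: this step's own class, 165 steps: -47.7 kcal/mol, 35%; 66 steps of the kind a transfer of two hydrogens from formic acid to a carbonyl group, drawn as one step: -17.7 kcal/mol, 42%; 509 steps of the kind a Cope rearrangement: -2.0 kcal/mol, 49%. A next step of this step's class has 2 points to allow for around the class's median: eight of ten or more of its steps keep within that. For steps of this kind the more reliable ωB97M-V/def2-TZVP puts the barrier about 8 kcal/mol lower than B3LYP-D3(BJ)/def2-SVP does, which would make it about 29 kcal/mol for this step. For steps of this kind ωB97M-V/def2-TZVP puts the reaction energy about 8 kcal/mol lower than B3LYP-D3(BJ)/def2-SVP does, which would make it about -55 kcal/mol for this step. At ωB97M-V/def2-TZVP the median reaction energy for this step's class would be about -56 kcal/mol in place of -47.7 kcal/mol.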